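Let us begin with what the forecaster could see, and what it could not. It had the structures, the list of bonds that change, the level and the medium, and it had no number from the calculation at all. So we start by drawing what it could see, and we write the step out in full: `C[C:5]1=[C:3](c2ccc(C#N)cc2)[CH2:4][S:1](=O)(=O)[CH2:6]1>>C[C:5]([C:3](c1ccc(C#N)cc1)=[CH2:4])=[CH2:6].O=[S:1]=O`.

The reactant `C[C:5]1=[C:3](c2ccc(C#N)cc2)[CH2:4][S:1](=O)(=O)[CH2:6]1` is a five-membered ring that holds one sulfur, and that sulfur bears two oxygens. Going round the ring from S1 we meet C4, then C3, then C5, then C6, and C6 is bonded back to S1. C3 and C5 share the double bond of the ring. C3 carries the para-cyanophenyl group and C5 carries a methyl group. On the other side of the arrow we draw an open diene and sulfur dioxide. C4-S1 and C6-S1 break, C4-C3 and C5-C6 gain double-bond character, and C3-C5 drops to a single bond. What nobody can read from this drawing is a barrier, a distance at the saddle point, or a charge.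

Now the forecaster's reasoning, in brief. The forecaster reasoned that the driving force would lie in trading two ring single bonds for two carbon-carbon double bonds and a very stable small molecule. The forecaster expected the methyl group and the aryl group to steady the product diene and to ease the barrier a little. The cyano group should be too remote to matter much. Those considerations should lead to a single estimate of the barrier.

For the geometry, the forecaster expected both carbon-sulfur bonds to stretch well beyond their starting length. The forecaster reasoned that the aryl group on C3 would let developing double-bond character at C4 spread into the benzylic system. C4-S1 should therefore stand slightly further along its cleavage than C6-S1, because C5 would offer only its methyl group. The forecaster judged that the transition state would sit neither very early nor very late, and would be central.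

Now we turn to the calculation, taking the energies to begin with. Energies are given in electronic energy at ωB97X-D/def2-TZVP//B3LYP-D3(BJ)/def2-SVP in the gas phase, unless something else is named, and a barrier is counted from the reactant at its lowest located minimum. We look at the two ends of the reaction, the ring on one side and the diene with sulfur dioxide on the other, and the calculation gives a reaction energy of 19.1 kcal/mol in electronic energy between the separate, relaxed molecules of the two sides at ωB97X-D/def2-TZVP//B3LYP-D3(BJ)/def2-SVP in the gas phase. How high is the pass between them? On the geometries optimised at B3LYP-D3(BJ)/def2-SVP, the saddle point's and those of the minima on both sides, the barrier in electronic energy above the reactant at its lowest located minimum in the gas phase comes to 20.3 kcal/mol at B3LYP-D3(BJ)/def2-SVP, 25.0 kcal/mol at B3LYP/6-31G(d), 30.9 kcal/mol at M06-2X/6-31G(d), 34.6 kcal/mol at ωB97M-V/def2-TZVP and 35.5 kcal/mol at ωB97X-D/def2-TZVP. The blind forecast of 34.0 kcal/mol for the barrier in electronic energy above the reactant at its lowest located minimum at ωB97X-D/def2-TZVP//B3LYP-D3(BJ)/def2-SVP in the gas phase came out 1.5 kcal/mol too low, which counts as a hit.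

Next we go to the distances on the board. The optimised reactant has a C4-S1 distance of 1.83 Å at the reactant end of the path and a C6-S1 distance of 1.83 Å. We move along to the saddle point, which has a C4-S1 distance of 2.40 Å at the transition state. The forecast of 2.45 Å for C4-S1 came out 0.05 Å too long, which counts as a hit. Its partner on the other side of S1 shows a C6-S1 distance of 2.18 Å. The forecast of 2.35 Å for C6-S1 came out 0.17 Å too long.

Before we talk about electrons and bonds, we fix our terms: charges are IAO charges and bond orders are Wiberg bond orders in the IAO basis, at B3LYP-D3(BJ)/def2-SVP. What happens at the sulfur that is leaving? We set a charge of 1.93 e on S1 at the reactant end of the path beside a charge of 1.52 e on S1 at the transition state. And at the two carbons that are losing it? For one of them we write a charge of -0.44 e on C4 at the reactant end of the path beside a charge of -0.30 e on C4 at the transition state, and for the other a charge of -0.45 e on C6 at the reactant end of the path beside a charge of -0.35 e on C6 at the transition state.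

Now the bond orders, with the bonds to sulfur on the left of the board. Here the bond order of C6-S1 at the transition state, 0.42, is larger than that of C4-S1, 0.30. On the right we put the chain of four carbons, where the saddle point carries a bond order of 1.40 for C4-C3 at the transition state, a bond order of 1.31 for C5-C6 and a bond order of 1.41 for C3-C5.

We can now follow the whole path from ring to diene. Along the path the bonds change in one stage. C4-S1 has made 60% of its change in bond order at the transition state, and C6-S1 has made 48% of its change in bond order. On average the two breaking bonds stand at 54% of their change in bond order. Where does that place the saddle point between the two ends? The blind forecast that the transition state would be central holds: the transition state is central.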